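`Cl[C:3]#[N+:8][O-:2].C[C:7](c1ncco1)=[S:5]`

You have two new bonds to make here, C3-S5 and O2-C7, in `Cl[C:3]#[N+:8][O-:2].C[C:7](c1ncco1)=[S:5]>>C[C@:7]1(c2ncco2)[O:2][N:8]=[C:3](Cl)[S:5]1`. As drawn, from left to right, this step is a 1,3-dipolar cycloaddition of a nitrile oxide to a thiocarbonyl group.

What are you starting from? The nitrile oxide `[O-:2][N+:8]#[C:3]Cl` is a short chain, C3 to N8 to O2, with a triple bond in C3-N8, a positive formal charge on N8 and a negative formal charge on O2. A chlorine atom sits on C3. Its partner is `C[C:7](=[S:5])c1ncco1`, where C7 is double-bonded to S5. C7 also carries a methyl group and an oxazole ring, attached through the ring carbon that lies between the ring nitrogen and the ring oxygen.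

And what stands on the right? You find one molecule, `C[C@:7]1(c2ncco2)[O:2][N:8]=[C:3](Cl)[S:5]1`, built on a ring of five atoms. Walk round it: C7 to O2, O2 to N8, N8 to C3, C3 to S5, S5 back to C7.

What has to break? In the drawing, no bond is lost outright. C3-N8 drops to a double bond, and S5-C7 drops to a single bond. The formal charges on N8 and O2 are gone on the product side. C7 is drawn there as a stereocentre, with one configuration given.

The geometries, the harmonic frequencies and the energies all come from one level, B3LYP-D3(BJ)/def2-SVP in the gas phase; for both reaction energies the reactant side's energy is taken off the product side's: a difference between the separate, relaxed molecules of the two sides; in this class two molecules become one; 298.15 K, every species an ideal gas at 1 atm. In electronic energy the reaction energy is -43.1 kcal/mol, in free energy -25.9 kcal/mol: this step's correction comes to +17.2 kcal/mol. +16.0 kcal/mol is the entropy term by itself: two freely moving molecules have become one, which trades translation and rotation for vibration; zero-point energy and thermal enthalpy make up the other +1.2 kcal/mol of the correction. Over 22,021 computed steps of every class in which two molecules become one (up to 28 non-hydrogen atoms), around a median of +18.1 kcal/mol, four in five of the corrections lie from +16.1 kcal/mol to +19.7 kcal/mol; for a step whose class is not counted, that gives: electronic reaction energy plus 18.1 kcal/mol, margin 2.0 kcal/mol. The margin is too narrow for some kinds of joining, though, whose correction is only about 15 kcal/mol. Set apart as this class, 71 counted steps show a median correction of +16.5 kcal/mol, with +15.3 kcal/mol to +18.0 kcal/mol for four in five; the step told here stands inside that range. Knowing the class sharpens the estimate: add 16.5 kcal/mol to the electronic reaction energy of a further step to reach the one in free energy, margin 1.5 kcal/mol (how far that range reaches from its median); the margins told here describe the correction's spread, not the reaction energy's accuracy. Here the rule by the count of molecules yields -25.0 kcal/mol and the calculation -25.9 kcal/mol: a gap of 0.9 kcal/mol, inside that rule's margin of 2.0 kcal/mol. Worked with the class's median, -43.1 kcal/mol plus 16.5 kcal/mol comes to -26.6 kcal/mol, 0.7 kcal/mol from the computed -25.9 kcal/mol, inside the class's margin of 1.5 kcal/mol; the nearer estimate is the class's. B3LYP-D3(BJ)/def2-SVP puts this step's electronic reaction energy too high: on the same geometries ωB97M-V/def2-TZVP gives -52.8 kcal/mol.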